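`C/[CH:6]=[CH:1]/[CH:9]=[CH2:2].COC(=O)C[CH:3]=[O:8]`

We have two bonds to make, C6-C3 and C2-O8, and this is the reaction we put on the board: `C/[CH:6]=[CH:1]/[CH:9]=[CH2:2].COC(=O)C[CH:3]=[O:8]>>COC(=O)C[C@H:3]1[C@@H:6](C)[CH:1]=[CH:9][CH2:2][O:8]1`. Let us read the left side as two molecules. The diene runs C6, C1, C9, C2, with a methyl group on C6 and a methylene end at C2. In the aldehyde, the carbon C3 carries a methylene that leads on to the ester group, and O8 is its oxygen. The C3-O8 bond drops to a single bond. C6-C1 and C9-C2 each drop to a single bond too, while C1-C9 rises to a double bond. Going round the product, we meet C3, C6, C1, C9, C2 and O8, a ring of six atoms with its one double bond between C1 and C9.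

The step drawn here, read from left to right, is a hetero-Diels-Alder reaction of a diene with a heterodienophile.

The transition state in the calculation is endo, and its reacting atoms form a ring of six atoms.

Now the open questions. How high is the barrier to this step? From which point do we count it? And how far does the number move when we keep the structures and change the method, or surround them with a continuum?

We need a convention before any energy: what follows is electronic energy at ωB97M-V/def2-TZVP on geometries from B3LYP-D3(BJ)/def2-SVP in the gas phase, with each barrier counted from the separated molecules, wherever nothing else is named. For our two molecules the calculation gives a 25.5 kcal/mol barrier above the separated molecules, in electronic energy at ωB97M-V/def2-TZVP//B3LYP-D3(BJ)/def2-SVP in the gas phase.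

Two partners can also settle into a complex at the reactant end of the path, and that minimum is a second starting point. The same saddle point then carries a 28.9 kcal/mol barrier above the complex of the two partners, in electronic energy at ωB97M-V/def2-TZVP//B3LYP-D3(BJ)/def2-SVP in the gas phase.

How far apart do the two zeros lie on the level that built the geometries? Counted from the complex of the two partners the barrier in electronic energy at B3LYP-D3(BJ)/def2-SVP in the gas phase is 6.1 kcal/mol higher than counted from the separated molecules. One caution: in a basis of this size each partner borrows the other's basis functions once the two are close, which lowers the complex and the transition state by a few kcal/mol against the separated molecules (basis-set superposition).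

Next we leave the structures alone and change only the method. Side by side, the barrier in electronic energy above the separated molecules in the gas phase, always with the saddle point and the minima on both sides as optimised at B3LYP-D3(BJ)/def2-SVP, comes to 20.6 kcal/mol at B3LYP-D3(BJ)/def2-SVP, 25.5 kcal/mol at M06-2X/def2-TZVP, 18.7 kcal/mol at PBE0-D3(BJ)/def2-SVP, 26.9 kcal/mol at ωB97X-D/def2-TZVP and 25.5 kcal/mol at ωB97M-V/def2-TZVP.

Let us take these in turn, each beside the level that built the geometries. Set against B3LYP-D3(BJ)/def2-SVP, M06-2X/def2-TZVP//B3LYP-D3(BJ)/def2-SVP raises the barrier, counted from the separated molecules, by 4.9 kcal/mol; both barriers are in electronic energy in the gas phase. Going on, set against B3LYP-D3(BJ)/def2-SVP, PBE0-D3(BJ)/def2-SVP//B3LYP-D3(BJ)/def2-SVP lowers the barrier, counted from the separated molecules, by 1.9 kcal/mol; both barriers are in electronic energy in the gas phase. And for the third of them, set against B3LYP-D3(BJ)/def2-SVP, ωB97X-D/def2-TZVP//B3LYP-D3(BJ)/def2-SVP raises the barrier, counted from the separated molecules, by 6.3 kcal/mol; both barriers are in electronic energy in the gas phase.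

What surrounds the structures comes last, and we take the cases one at a time. The barrier, counted from the separated molecules, moves by 0.6 kcal/mol on the way from the gas phase into a conductor-like polarizable continuum model of acetonitrile, at B3LYP-D3(BJ)/def2-SVP, in electronic energy: the two values count as about the same. With the second model of that medium, the barrier, counted from the separated molecules, moves by 0.8 kcal/mol on the way from the gas phase into the SMD (solvation model based on density) continuum model of acetonitrile, at B3LYP-D3(BJ)/def2-SVP, in electronic energy: the two values count as about the same. Turning to the other medium, the barrier, counted from the separated molecules, moves by 0.4 kcal/mol on the way from the gas phase into a conductor-like polarizable continuum model of toluene, at B3LYP-D3(BJ)/def2-SVP, in electronic energy: the two values count as about the same. With its second model, the barrier, counted from the separated molecules, moves by 0.7 kcal/mol on the way from the gas phase into the SMD (solvation model based on density) continuum model of toluene, at B3LYP-D3(BJ)/def2-SVP, in electronic energy: the two values count as about the same.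

Where does the step lead? The ring closure brings a reaction energy that comes to -22.8 kcal/mol between the minima at the two ends of the path, in electronic energy at ωB97M-V/def2-TZVP//B3LYP-D3(BJ)/def2-SVP in the gas phase. We also have a reaction energy that comes to -19.5 kcal/mol between the minima at the two ends of the path, in electronic energy at B3LYP-D3(BJ)/def2-SVP in the gas phase.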